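Student: How close can somebody get to the transition state of this fragmentation from the drawing alone, and where does the calculation land?

Tutor: Let us begin with what the forecaster could see. It had the structures, `C[CH2:5][CH2:9][CH:1]1CO[CH2:3]1>>C[CH:5]=[CH2:9].C1O[CH:3]=[CH:1]1.[H][H]`, the list of bonds that change, and the method to be used. It had no energy, no length and no bond order from the calculation.

The drawing itself says a good deal. The starting molecule `C[CH2:5][CH2:9][CH:1]1CO[CH2:3]1` is a four-membered ring ether with a propyl chain on C1. Six atoms take part: H5, C5, C9, C1, C3 and H3, and at the transition state they form a ring of six. C5-H5 breaks, C9-C1 breaks and C3-H3 breaks, while H5-H3 forms. What leaves is `C=CC`, `C1=COC1` and `[H][H]`.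

From there the forecaster reasoned as follows. It thought that one new bond between two hydrogens would be weak compensation for three bonds given up. The forecaster judged the unsaturated four-membered ring product to be a poor one, and it reasoned that the propene would not make up for the loss. The forecaster inferred that the transition state should therefore lie late. It expected H3 to be pulled well away from C3 and already close to H5. The forecaster pictured C9-C1 as the most advanced of the breaking bonds, and it guessed a length on the way to separation. For the barrier it argued that the cost of the reaction should be topped by a further intrinsic term for passing a hydrogen to another hydrogen in a ring of six.

Now the calculation. The geometry comes before the energy: the saddle point shows lengths of 0.88 Å for H5-H3 and 1.60 Å for C5-H5 and 2.29 Å for C9-C1 and 1.65 Å for C3-H3 at the transition state. For the starting values, the calculation gives C9-C1 measuring 1.53 Å at the reactant end of the path and C3-H3 measuring 1.10 Å. The vibration that carries the molecule across has a single imaginary frequency of 932i cm-1.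

To ask how far each bond has come we need a definition: by bond order is meant the Wiberg bond order in the IAO basis, by charge the IAO charge, at B3LYP-D3(BJ)/def2-SVP. On that scale the four forming and breaking bonds have made 68% of their change in bond order on average at the transition state. For the two bonds to hydrogen, C3-H3 and C5-H5 are about equally far along at the transition state. For the other pair, at the transition state, C9-C1 and H5-H3 are about equally far along. The calculation also gives a synchronicity of 0.96 at the transition state, and the path has a single stage.

Then the energy, with its convention stated once: the level is ωB97M-V/def2-TZVP//B3LYP-D3(BJ)/def2-SVP in the gas phase and the energies are given in electronic energy, unless something else is named; a barrier is counted from the minimum at the reactant end of the path. The calculation gives a reaction energy of 59.6 kcal/mol in electronic energy between the minima at the two ends of the path at ωB97M-V/def2-TZVP//B3LYP-D3(BJ)/def2-SVP in the gas phase. As for the height of the climb, on this one geometry the barrier in electronic energy above the minimum at the reactant end of the path in the gas phase comes to 95.1 kcal/mol at B3LYP-D3(BJ)/def2-SVP, 101.0 kcal/mol at M06-2X/def2-TZVP and 102.5 kcal/mol at ωB97M-V/def2-TZVP.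

Now the guesses, one at a time. On the place of the saddle point along the path: the blind forecast that the transition state would be late holds: the transition state is late. On the carbon-carbon distance: the blind forecast of 2.20 Å for C9-C1 at the transition state came out 0.09 Å too short, which counts as a hit. On the ring carbon and its hydrogen: the forecast of 1.45 Å for C3-H3 came out 0.20 Å too short. On the energy: the blind forecast of 85.0 kcal/mol for the barrier in electronic energy above the minimum at the reactant end of the path at ωB97M-V/def2-TZVP//B3LYP-D3(BJ)/def2-SVP in the gas phase came out 17.5 kcal/mol too low.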